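`C[N+:7](C)([CH2:4][CH3:8])[CH-:5]C1CCC1`

H8-C5, H8-C8 and C4-N7 are the bonds to watch here, one to be made and two to be broken, and the drawing tells you which is which: `C[N+:7](C)([CH2:4][CH3:8])[CH-:5]C1CCC1>>[CH2:8]=[CH2:4].C[N:7](C)[CH2:5]C1CCC1`. The step drawn here, read from left to right, is an alpha',beta elimination of a free ammonium ylide over five centres, the ylide carbon taking the beta hydrogen, giving an alkene and a tertiary amine.

What do you have on the left? One molecule, `[CH3:8][CH2:4][N+:7](C)(C)[CH-:5]C1CCC1`, carrying two formal charges: plus on N7, minus on C5. Start at N7. It bears two methyl groups, C5 and an ethyl group, and C4 is the methylene carbon of that ethyl group, the atom bonded to N7. C8 is the methyl end of the ethyl group, and H8 is one of the three hydrogens on C8. C5 carries a cyclobutyl group as well as its negative charge.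

And what do you have on the right? Two molecules, each of them neutral. One is ethene, `[CH2:8]=[CH2:4]`, made of C4 and C8 and the hydrogens they keep. To reach it, C4-N7 breaks, H8-C8 breaks, and C8-C4 rises to a double bond. The other is the tertiary amine `C[N:7](C)[CH2:5]C1CCC1`. H8-C5 is its new bond, and C5 is now a methylene carbon between N7 and the cyclobutyl group. Of the atoms of the ethyl group, H8 alone ends up in the amine.

A single level serves throughout, B3LYP-D3(BJ)/def2-SVP in the gas phase, for geometries and harmonic frequencies too; in this class one molecule becomes two; a reaction energy here is the product side's energy less the reactant side's, taken between the separate, relaxed molecules of the two sides. The electronic reaction energy of this step, -37.2 kcal/mol, becomes -40.1 kcal/mol with zero-point energy: the correction amounts to -2.9 kcal/mol. Zero-point energy is what vibrations hold even at absolute zero; one molecule ends as two, so some vibrations have turned into free motion, and the product side holds less zero-point energy. Over 8,144 computed steps of every class in which one molecule becomes two (up to 24 non-hydrogen atoms), the middle one of the corrections is -3.8 kcal/mol; four in five stay between -5.0 kcal/mol and -2.4 kcal/mol; where no class is known, take 3.8 kcal/mol off the electronic reaction energy and keep a margin of 1.4 kcal/mol. Among 34 counted steps of this class the median correction is -3.4 kcal/mol; -3.7 kcal/mol to -3.0 kcal/mol holds four in five; the step told here stands over that range. To estimate the reaction energy with zero-point energy of a further step of this class, take 3.4 kcal/mol off its electronic reaction energy and allow 0.4 kcal/mol, that range's farthest reach from its median; neither margin says how accurate a reaction energy is at this level: each measures the spread of the correction. On this step, by the count of molecules alone, -37.2 kcal/mol less 3.8 kcal/mol gives -41.0 kcal/mol, 0.9 kcal/mol from the computed -40.1 kcal/mol: inside the count's margin of 1.4 kcal/mol. Worked with the class's median, -37.2 kcal/mol less 3.4 kcal/mol comes to -40.6 kcal/mol, 0.5 kcal/mol from the computed -40.1 kcal/mol, outside the class's margin of 0.4 kcal/mol; the nearer estimate is the class's.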